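Both reactants carry a primary amide on an alkene with four substituents. In the methyl member, `C[C:4]([C:1](=[O:8])[NH2:7])=[C:2](C)C`, C4 bears the amide carbon C1 and a methyl group, and C2 bears two methyl groups. In the hydroxy member, `C[C:2](C)=[C:4](O)[C:1](=[O:8])[NH2:7]`, everything is the same except that a hydroxy group stands on C4.

Which bonds must change? In both members C2-N7 forms and C1-N7 breaks. C4-C2 drops to a single bond and C1-C4 rises to a double bond. The products are the ketenes `C[C:4](=[C:1]=[O:8])[C:2](C)(C)[NH2:7]` and `C[C:2](C)([NH2:7])[C:4](O)=[C:1]=[O:8]`. The reacting atoms C1, C4, C2 and N7 close a ring of four atoms at the transition state.

Where does the varied group sit? C4 is bonded to neither end of the moving nitrogen bond as a partner of N7. It lies between C1 and C2, and both of its bonds within the ring change their order.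

What would one expect from the structures alone? The forecaster reasoned that the hydroxy oxygen would push electron density toward the carbonyl group and stabilise that reactant, but it mistook the direction, since an oxygen on C4 donates toward C2 and not into the carbonyl group. It thought that a contact of the hydroxy hydrogen with O8 would stabilise the reactant further. On the forecaster's reasoning, both effects should be partly given up on the way to the transition state. The forecaster pictured the three carbons there as an allylic cation, and it held that a donor on the central carbon would help little. It also argued that an oxygen donor on the terminal carbon of a ketene would be unfavourable, whereas a methyl group there should be mildly stabilising. The methyl member was therefore expected to have the easier climb.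

How high are the two barriers? For what comes now, energies are given in electronic energy at ωB97M-V/def2-TZVP//B3LYP-D3(BJ)/def2-SVP in the gas phase, unless something else is named, and a barrier is counted from the minimum at the reactant end of the path. On the order of the two members, the blind forecast that the methyl member would have the lower barrier holds: the barrier in electronic energy above the minimum at the reactant end of the path at ωB97M-V/def2-TZVP//B3LYP-D3(BJ)/def2-SVP in the gas phase for the methyl member, 57.9 kcal/mol, is lower than that for the hydroxy member, 67.7 kcal/mol. From one member to the other, the barrier in electronic energy above the minimum at the reactant end of the path at ωB97M-V/def2-TZVP//B3LYP-D3(BJ)/def2-SVP in the gas phase of the hydroxy member lies 9.8 kcal/mol above that of the methyl member. On the size of that difference, the blind forecast of 5.0 kcal/mol for the gap by which the methyl member would lie below the other, both barriers taken in electronic energy above the minimum at the reactant end of the path at ωB97M-V/def2-TZVP//B3LYP-D3(BJ)/def2-SVP in the gas phase, came out 4.8 kcal/mol too small.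

Where do the two steps end? The calculation gives that the reaction energy in electronic energy between the minima at the two ends of the path at ωB97M-V/def2-TZVP//B3LYP-D3(BJ)/def2-SVP in the gas phase for the methyl member, 21.3 kcal/mol, is lower than that for the hydroxy member, 35.5 kcal/mol.

How far have the two bonds to nitrogen come at the saddle point? Here the bond orders are of Wiberg's kind, in the IAO basis and the charges are IAO charges, at B3LYP-D3(BJ)/def2-SVP. By the calculation, the two members are about the same in the share of its change in bond order that C2-N7 has made and the share of its change in bond order that C1-N7 has made, all at the transition state. Within one member, at the transition state of the methyl member, C1-N7 is less advanced than C2-N7.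

What charge sits on the reacting atoms? The calculation finds a charge of -0.42 e on N7 at the transition state of the methyl member and a charge of 0.21 e on C2. For the other member it finds a charge of -0.40 e on N7 at the transition state of the hydroxy member and a charge of 0.19 e on C2. At the carbon that nitrogen leaves, the charge on C1 at the transition state of the methyl member, 0.36 e, is more positive than that at the transition state of the hydroxy member, 0.30 e.

Does the charge on C1 go along with the barrier in this pair?

In this pair the lower barrier in electronic energy above the minimum at the reactant end of the path at ωB97M-V/def2-TZVP//B3LYP-D3(BJ)/def2-SVP in the gas phase goes with the more positive charge on C1 at the transition state.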